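We start with two molecules on the board, `N#CC[C:7]#[N+:9][S-:4]` and `C[C:3](C)=[N:8]CC#N`, and these same two molecules stand at the head of both paths. Look at the dipole. C7 carries a methylene group with a cyano group on it and a triple bond to N9; N9 bears the formal plus charge and S4, at the other end, the formal minus charge. Now the second molecule. C3 bears two methyl groups and a double bond to N8, and N8 carries a methylene group with its own cyano group. The ends of the dipole are C7 and S4, the ends of the double bond are C3 and N8, and those four ends can pair up in two ways.

Take the carbon to dipole sulfur path: `N#CC[C:7]#[N+:9][S-:4].C[C:3](C)=[N:8]CC#N>>C[C:3]1(C)[S:4][N:9]=[C:7](CC#N)[N:8]1CC#N`. Here C7-N8 forms and S4-C3 forms. The other pairing is the carbon to dipole carbon path: `N#CC[C:7]#[N+:9][S-:4].C[C:3](C)=[N:8]CC#N>>C[C:3]1(C)[C:7](CC#N)=[N:9][S:4][N:8]1CC#N`. The carbon to dipole carbon path: this way round is one of two ways in which these two partners could add; calculation alone does not settle which way such partners take in an experiment. On this path C7-C3 forms and S4-N8 forms. Both products as drawn hold a five-membered ring with two methyl groups on one ring carbon. The rings differ in the order of their atoms: S4 is bonded to C3 in one ring and to N8 in the other. In both products C7-N9 is drawn double and C3-N8 is drawn single.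

We have three questions to put to the calculation. How far has each new bond come at each transition state? How high is each barrier? And in what do the two transition states differ in charge?

We begin with the bonds. By bond order is meant the Wiberg bond order in the IAO basis, by charge the IAO charge, at B3LYP-D3(BJ)/def2-SVP. Follow the carbon to dipole sulfur path up to its transition state and start with C7-N8, the new bond at the dipole carbon. C7-N8 has covered 32% of the way to its product bond order at the transition state of the carbon to dipole sulfur path. The other new bond is S4-C3. S4-C3 has covered 13% of the way to its product bond order. Which of the two has come further? At the transition state of the carbon to dipole sulfur path, C7-N8 is further along than S4-C3.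

Now we walk along the carbon to dipole carbon path in the same way. For the carbon-carbon bond, C7-C3 has covered 37% of the way to its product bond order at the transition state of the carbon to dipole carbon path. Then comes the other new bond. S4-N8 has covered 31% of the way to its product bond order. Where does each saddle point stand on its way from the separated molecules to the ring? The transition state is early in both paths.

Next come the heights of the two saddle points. Unless something else is named, an energy here is an electronic energy at ωB97M-V/def2-TZVP on geometries from B3LYP-D3(BJ)/def2-SVP in the gas phase, and a barrier is counted from the separated molecules. In the calculation, from the carbon to dipole carbon path to the carbon to dipole sulfur path the barrier in electronic energy above the separated molecules at ωB97M-V/def2-TZVP//B3LYP-D3(BJ)/def2-SVP in the gas phase goes down by 15.3 kcal/mol, from 13.0 kcal/mol to -2.3 kcal/mol. The carbon to dipole sulfur path is favoured over the carbon to dipole carbon path, of the paths computed. For the same two saddle points, the barrier in electronic energy above the separated molecules at B3LYP-D3(BJ)/def2-SVP in the gas phase on the carbon to dipole sulfur path, -7.1 kcal/mol, is lower than that on the carbon to dipole carbon path, 6.8 kcal/mol. The two rings have energies of their own as well, and here the reaction energy in electronic energy between the separate, relaxed molecules of the two sides at ωB97M-V/def2-TZVP//B3LYP-D3(BJ)/def2-SVP in the gas phase on the carbon to dipole sulfur path, -52.6 kcal/mol, is lower than that on the carbon to dipole carbon path, -42.9 kcal/mol.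

We turn to our third question, the charges at the two transition states. C7 takes a new bond on both paths, and its charge comes up for comparison. The charge on C7 at the transition state of the carbon to dipole sulfur path, 0.15 e, is more positive than that at the transition state of the carbon to dipole carbon path, 0.07 e. In the second molecule, C3 and N8 each take a new bond as well. At those two atoms the calculation shows 0.22 e on C3 at the transition state of the carbon to dipole sulfur path and -0.23 e on N8. The other path shows 0.15 e on C3 at the transition state of the carbon to dipole carbon path and -0.30 e on N8. S4 remains, the end of the dipole that bears the formal minus charge in `N#CC[C:7]#[N+:9][S-:4]`. The charge on S4 at the transition state of the carbon to dipole sulfur path, -0.17 e, is more negative than that at the transition state of the carbon to dipole carbon path, 0.17 e. Does the charge on S4 at the transition state go along with the barrier here? In this pair the lower barrier in electronic energy above the separated molecules at ωB97M-V/def2-TZVP//B3LYP-D3(BJ)/def2-SVP in the gas phase goes with the more negative charge on S4 at the transition state.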